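Bonds to make and break in `C/[N:3]=[N+:4](\C)[N-:8]c1cccc(Cl)c1.FC(F)(F)[C:7]#[CH:6]>>C[N:3]1[N:4](C)[N:8](c2cccc(Cl)c2)[C:7](C(F)(F)F)=[CH:6]1`: N3-C6 and N8-C7 form, and no atom pair comes apart. As drawn, from left to right, this step is a 1,3-dipolar cycloaddition of an azimine to an alkyne.

Notes on the azimine, `C/[N:3]=[N+:4](\C)[N-:8]c1cccc(Cl)c1`: it is an open chain of three nitrogens, N3, N4 and N8. N3 carries a methyl group and is double-bonded to N4. N4 is the middle nitrogen, with another methyl group and the formal plus charge. N8 holds the formal minus charge and a phenyl ring that has a chlorine meta to the nitrogen. The alkyne, `FC(F)(F)[C:7]#[CH:6]`, is a terminal one: C6 bears the hydrogen, C7 bears the trifluoromethyl group, and a triple bond joins the two carbons.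

The new bonds join the ends of the nitrogen chain to the alkyne carbons: methyl-bearing N3 to hydrogen-bearing C6, and aryl-bearing N8 to C7 with its trifluoromethyl group. N3-N4 drops to a single bond. C6-C7 drops to a double bond. The product, `C[N:3]1[N:4](C)[N:8](c2cccc(Cl)c2)[C:7](C(F)(F)F)=[CH:6]1`, is a five-membered ring of N3, N4, N8, C7 and C6. It has no formal charges left: each of the three nitrogens now has three single bonds.

The geometries are those optimised in the gas phase, and a solvent model enters by single-point energies on them; as its zero a barrier has the separated molecules; the barriers told here are electronic energies, all at B3LYP-D3(BJ)/def2-SVP. From a conductor-like polarizable continuum model of acetonitrile to the SMD (solvation model based on density) continuum model of acetonitrile this step's barrier goes from 8.9 kcal/mol to 7.9 kcal/mol; the shift with the change of model is -1.0 kcal/mol. Across the 418 steps counted in this class, eight of ten shifts lie from -1.5 kcal/mol to -0.5 kcal/mol, around a median of -1.0 kcal/mol; this step is one of the counted; it lies within that span. Turning to a further step of this class, take 1.0 kcal/mol off its barrier in the conductor-like model of acetonitrile to estimate the one in the SMD model of acetonitrile, the margin being 0.5 kcal/mol, the farthest that the span runs from its median; the margin takes up the spread of the shift: how near a continuum model comes to a real solvent is another matter. Put to this step, the rule gives 8.9 kcal/mol less 1.0 kcal/mol, or 7.9 kcal/mol: to the tenth the barrier computed in the SMD model of acetonitrile; had nothing been taken off, 1.0 kcal/mol would lie between the two.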